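As drawn in `C[S@:2](=[O:8])[CH2:4][CH2:3]C(F)(F)C(F)(F)F>>C[S:2][OH:8].FC(F)(F)C(F)(F)[CH:3]=[CH2:4]`, S2 carries a methyl group, the oxygen O8 and the methylene carbon C4, and the drawing fixes the configuration at this sulfur. The step drawn here, read from left to right, is a sulfoxide syn elimination.

The reactant `C[S@:2](=[O:8])[CH2:4][CH2:3]C(F)(F)C(F)(F)F` is an open chain with no ring. C4 is bonded to S2 and to C3, and it bears two hydrogens. C3 is a second methylene carbon: it bears H3 and one further hydrogen, and its fourth bond goes to a pentafluoroethyl group. The carbon of that group bonded to C3 bears two fluorines, and its end carbon bears three. The two reacting carbons therefore carry hydrogens and no fluorine of their own, and the fluorines begin on the atom next to C3. O8 is doubly bonded to S2 and carries no hydrogen in the reactant. Along the reacting atoms, the drawn connections run from H3 to C3, from C3 to C4, from C4 to S2 and from S2 to O8.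

Two bonds break in this step, H3-C3 and C4-S2, and one forms, H3-O8. C3-C4 rises to a double bond, and S2-O8 drops to a single bond. The one molecule on the left gives two on the right. In `C[S:2][OH:8]`, S2 bears the methyl group and O8, and O8 now bears the former H3. In `[CH2:4]=[CH:3]C(F)(F)C(F)(F)F`, the new double bond joins a terminal methylene carbon, C4, to C3, which keeps one hydrogen and the pentafluoroethyl group.

Both barriers are electronic energies in the gas phase, counted from the reactant at its lowest located minimum, on geometries from B3LYP-D3(BJ)/def2-SVP. At B3LYP/def2-SVP this step's barrier is 21.8 kcal/mol, at B3LYP-D3(BJ)/def2-SVP 21.8 kcal/mol: a move by 0.0 kcal/mol. In its class, 60 steps computed alike, the same change comes to +0.7 kcal/mol in the median and to between -0.4 kcal/mol and +1.4 kcal/mol in eight of ten: this step lies inside that span. A next step of this class computed alike: its barrier at B3LYP/def2-SVP plus the class's median, give or take 1.1 kcal/mol, is what to expect at B3LYP-D3(BJ)/def2-SVP: it held in eight of ten or more of these steps. On this step itself 21.8 kcal/mol with the median added gives 22.5 kcal/mol, 0.7 kcal/mol from the 21.8 kcal/mol at B3LYP-D3(BJ)/def2-SVP: within that allowance; with nothing added the two barriers lie 0.0 kcal/mol apart; this step is itself among the 60 steps counted. The def2-SVP basis is too small for the bonds of oxidised sulfur. B3LYP-D3(BJ)/def2-SVP puts this step's barrier too low: on the same geometries ωB97M-V/def2-TZVP gives 32.7 kcal/mol.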